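The step `CC(C)(Br)[C:7]#[CH:6].C1CO[BH:5]O1>>CC(C)(Br)/[CH:7]=[CH:6]/[B:5]1OCCO1` has to make C6-B5 and C7-H5 and has to break B5-H5, and C6-C7 is drawn triple on the left and double on the right. The step drawn here, read from left to right, is a hydroboration of an alkyne by a free monomeric borane, boron and hydrogen adding to one side over four centres. Partner A is `[CH:6]#[C:7]C(C)(C)Br`, which bears C6 and C7, and partner B is `[BH:5]1OCCO1`, which bears B5 and H5. In partner A, C6 bears one hydrogen atom, and C7 bears a carbon atom that carries two methyl groups and a bromine atom. Partner B is a five-membered ring of one boron, two oxygen and two carbon atoms. Its boron atom, B5, holds H5 as its one further group.

Three questions arise from these drawings. How long are the three bonds at the saddle point? Which of the two new bonds has come further there? Does charge pass from one partner to the other? On the shape of the path, the path has a single stage. The optimised saddle point has 1.75 Å for C6-B5 and 1.73 Å for C7-H5 and 1.27 Å for B5-H5 at the transition state, and partner B starts with a B5-H5 distance of 1.20 Å at the reactant end of the path.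

To follow the progress of each bond, note that the bond orders are of Wiberg's kind, in the IAO basis and the charges are IAO charges, at B3LYP-D3(BJ)/def2-SVP. C6-B5 is further along than C7-H5 at the transition state, and the bond order of C7-H5 at the transition state, 0.15, is smaller than that of C6-B5, 0.55. For the bond being broken, B5-H5 has covered 30% of the way to its product bond order at the transition state. Across all three, the three forming and breaking bonds have made 33% of their change in bond order on average, and this is an early transition state.

Which partner gives electrons? Partner A has given up 0.24 e of charge at the transition state, and partner B has taken up 0.24 e of charge at the transition state. On C7, the calculation places -0.02 e on C7 at the reactant end of the path and 0.12 e on C7 at the transition state.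

Now for the energies: the level is ωB97M-V/def2-TZVP//B3LYP-D3(BJ)/def2-SVP in the gas phase, the energies are given in free energy (low modes after Grimme, 1 M) and a barrier is counted from the complex of the two partners, unless something else is named. What does it cost to bend each partner into its saddle-point shape? In the computed structures, the electronic distortion energy of partner A at B3LYP-D3(BJ)/def2-SVP in the gas phase, 9.8 kcal/mol, is smaller than that of partner B, 28.2 kcal/mol. Between the bent partners, the calculation finds an electronic interaction energy of -7.0 kcal/mol between the two distorted partners at the transition state at B3LYP-D3(BJ)/def2-SVP in the gas phase.

How high is the barrier? The computed climb comes to a 36.8 kcal/mol barrier above the complex of the two partners, in free energy (low modes after Grimme, 1 M) at ωB97M-V/def2-TZVP//B3LYP-D3(BJ)/def2-SVP in the gas phase. Where does the step end? The path closes with a reaction energy of -43.1 kcal/mol between the minima at the two ends of the path, in free energy (low modes after Grimme, 1 M) at ωB97M-V/def2-TZVP//B3LYP-D3(BJ)/def2-SVP in the gas phase.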